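`c1ccc([CH2:5][N:1]2[CH2:4][CH2:7][CH2:3][C@H:6]([NH:8]C(=O)c3c(OC)cc(c(Cl)c3)N)[CH2:2]2)cc1`

Every bond stays the same on both sides of this step. C6 keeps its handedness. The amide nitrogen N8 stays on C6, and the benzyl group stays on N1 through C5. The benzene ring keeps its methoxy group, its amino group and its chlorine. Here is the drawing. `c1ccc([CH2:5][N:1]2[CH2:4][CH2:7][CH2:3][C@H:6]([NH:8]C(=O)c3c(OC)cc(c(Cl)c3)N)[CH2:2]2)cc1` I read the moving part as the ring C6-C2-N1-C4-C7-C3. What happens here is a piperidine ring passing out of its chair. I follow those ring atoms first. Behind both energies and geometries stands OrbMol v2 (a neural network potential). N8 on C6 is axial and C5 on N1 is equatorial in the starting chair. Whether this chair is the lower of the two was not computed.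

The forecaster began from a plain ring of this size and took its crest and its twist-boat as a baseline to adjust. It reasoned that the axial N8 met an axial hydrogen on the ring and sat across from the lone pair on N1, which left the start somewhat raised and let twisting trim both energies. It then judged that the softer torsions at the ring nitrogen and a missing axial hydrogen took a little further off the barrier. The amide hydrogen on N8 seemed largely held by the neighbouring methoxy oxygen in an internal hydrogen bond, so it gained little from the N1 lone pair and the chair had little extra stabilisation to lose. The aryl amide was expected to stay planar and travel as a block, while the benzyl group stayed roughly pseudo-equatorial without adding much strain, though its orientation might adapt. The forecaster settled on a barrier a bit under the parent value and a twist-boat a little nearer the start than in the parent ring.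

I turn to the calculation. The ring sets out as a chair and finishes as a twist-boat. The ring's puckering amplitude is 0.58 Å in the chair, 0.61 Å in the transition state and 0.81 Å in the twist-boat. The total of the bond angles around N1 is about 335° in the chair, 335° at the saddle and about 340° in the twist-boat. The potential was built to copy ωB97M-V with def2-TZVPD. Now the energies. The measure is gas-phase electronic energy, from the starting minimum, unless noted. The climb costs a barrier of 9.5 kcal/mol in electronic energy. The barrier belongs to one starting conformer. With heat and entropy counted, I get 9.9 kcal/mol as the free energy of activation at 298 K (low modes after Grimme). For the barrier in electronic energy the guess, 9.5 kcal/mol, equals what was computed. The second minimum sits 4.8 kcal/mol above the first in electronic energy. In free energy at 298 K the end lies at 4.7 kcal/mol against the start. I also note 4.7 kcal/mol in electronic energy for the reverse step. On end minus start in electronic energy the forecaster offered 4.6 kcal/mol, which is 0.2 kcal/mol too low. The step stops before the opposite chair, which was left out.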